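Question: for the reaction `[H]/[N:8]=[CH:5]\C.C[CH2:7][CH:3](CN)[OH:2]>>NC[CH:3]=[O:2].C[CH:5]([NH2:8])[CH2:7]C`, which bonds change, what does the saddle point look like, and how high is the barrier?

Read the drawn structures first. The imine `[H]/[N:8]=[CH:5]\C` has a methyl group and a hydrogen on C5 and a hydrogen on N8. In the amino alcohol `C[CH2:7][CH:3]([OH:2])CN`, the carbinol carbon C3 bears the hydroxyl group with O2 and H2, an aminomethyl group, and the ethyl group whose methylene carbon is C7. The products are `NC[CH:3]=[O:2]` and `C[CH2:7][CH:5](C)[NH2:8]`. Comparing the two sides, C5-C7 forms and N8-H2 forms, while C7-C3 breaks and H2-O2 breaks. C3-O2 rises to a double bond, and C5-N8 drops to a single bond. The reacting atoms form a ring of six atoms at the transition state.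

What would one expect from the structures alone? The forecaster reasoned that handing a saturated carbon from one carbon to another is intrinsically costly. It reasoned that the gas phase offers nothing to stabilise charge, and that a moderately basic nitrogen and a weakly acidic hydroxyl group should give the step no strong pull. The forecaster thought that the aminomethyl group would help the new carbonyl very little and that the methyl group on C5 would get in the way of the incoming ethyl group. The forecaster pictured the alkyl shift as the heavy motion, so the break between C7 and C3 should be advanced at the saddle point. The forecaster argued that the oxygen would keep its hydrogen until carbonyl character develops, so the H2-O2 bond should be stretched only slightly. It concluded that C7-C3 would be the further along of the two breaking bonds.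

Bond orders (Wiberg, IAO basis) and IAO charges are ours, at B3LYP-D3(BJ)/def2-SVP on the geometries of the RGD1 data set. The saddle point and the energies are that set's own: electronic energies at B3LYP-D3/TZVP in the gas phase, each side as the set optimised it, each molecule on its own. The set assigned the saddle point to this reaction with a trained classifier, and it reports no path followed from it at a DFT level.

The optimised saddle point has lengths of 2.53 Å for C5-C7 and 1.06 Å for N8-H2 and 2.26 Å for C7-C3 and 1.57 Å for H2-O2 at the transition state. For the breaking carbon-carbon bond, the forecast of 2.20 Å for C7-C3 is 0.06 Å shorter than the calculated value and counts as a hit. The forecast of 1.15 Å for H2-O2 is 0.42 Å shorter than the calculated value. How far has each bond come? On the hydrogen transfer: H2-O2 stands at 80% of its change in bond order, and N8-H2 stands at 77% of its change in bond order. On the carbon transfer: C7-C3 stands at 58% of its change in bond order, and C5-C7 stands at 26% of its change in bond order. Setting the two breaking bonds side by side, the blind forecast that C7-C3 would be further along than H2-O2 at the transition state does not hold: H2-O2 is further along than C7-C3 at the transition state. As a whole, the transition state is late.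

Now the energies. The calculation finds a 63.3 kcal/mol barrier above the separate reactants. On that height, the blind forecast of 40.0 kcal/mol for the barrier lies 23.3 kcal/mol under the calculated value. The two sides compare through a reaction energy that comes to -3.1 kcal/mol. The way back has a 66.4 kcal/mol reverse barrier above the separate products. A second calculation, at the more reliable ωB97M-V/def2-TZVP//B3LYP-D3(BJ)/def2-SVP and with each molecule at its lowest located minimum, gives this step a forward barrier of 70.5 kcal/mol.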